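`COB(OC)[C@H]1[C@H](C)[C@@H:2]2[N:4]=[N:6][C@@:5]1(C)[N:9]=[N:1]2`

A: Start with the two carbons that lose nitrogen. C5 carries a methyl group and is joined to the ring carbon bearing the dimethoxyboryl group. C2 carries a hydrogen and is joined to the ring carbon bearing the other methyl group.

B: And the step as drawn?

A: The step runs `COB(OC)[C@H]1[C@H](C)[C@@H:2]2[N:4]=[N:6][C@@:5]1(C)[N:9]=[N:1]2>>COB(OC)[C@H]1[C@H](C)[CH:2]=[N:4][N:6]=[C:5]1C.[N:1]#[N:9]`. The step drawn here, read from left to right, is a retro-Diels-Alder loss of dinitrogen from the bicyclic adduct of an azine and an alkene.

B: Which bonds are involved?

A: C5-N9 and N1-C2 break, and N9 and N1 leave as dinitrogen. C2-N4 and C5-N6 each rise to a double bond, N1-N9 rises to a triple bond, and N4-N6 drops to a single bond.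

B: What would one expect from the structures alone, starting with the position of the transition state?

A: The forecaster reasoned that losing dinitrogen would release a very large amount of energy. It concluded that the transition state would be early.

B: And the shape of the path?

A: The forecaster pictured a single saddle and a single stage. It reasoned that a fragment with one bond broken would have no stabilization and would continue on the same descent.

B: Would the two breaking bonds behave alike?

A: The forecaster thought the two bonds unequal. It argued that loosening at C5 would develop positive character that the methyl group could support. It expected C5-N9 to lengthen ahead of N1-C2.

B: A figure for the barrier?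

A: The forecaster guessed one from the product lying far downhill.

B: Then to the calculation. What are the terms?

A: What follows is electronic energy at B3LYP-D3(BJ)/def2-SVP in the gas phase wherever nothing else is named, with each barrier counted from the minimum at the reactant end of the path. By bond order is meant the Wiberg bond order in the IAO basis, by charge the IAO charge.

B: What do the two breaking bonds look like on the climb?

A: For C5-N9 and N1-C2, at 24% of the stretch of the path in which the bonds change the electronic energy at B3LYP-D3(BJ)/def2-SVP in the gas phase is 9.8 kcal/mol above the minimum at the reactant end of the path, with C5-N9 at 1.77 Å (bond order 0.63), N1-C2 at 1.73 Å (0.67).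

B: Where does the transition state lie?

A: The transition state comes at 31% of the stretch of the path in which the bonds change. The blind forecast that the transition state would be early does not hold: judged by how far the bond changes have come at the transition state, 43% on average (under 40% early, over 60% late), the transition state is central; the per cent of the stretch says where it lies on the way, which is another measure.

B: Do C5-N9 and N1-C2 change together or one after the other?

A: The blind forecast that C5-N9 would change before N1-C2 along the path does not hold: along the path C5-N9 and N1-C2 change together. C5-N9 reaches half of its change at 34% of the stretch of the path in which the bonds change, and N1-C2 reaches half of its change at 36% of that stretch.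

B: How many stages does the path have?

A: The blind forecast that the path would run in one stage holds: the path runs in one stage.

B: How high is the barrier?

A: The calculation gives a barrier in electronic energy above the minimum at the reactant end of the path at ωB97M-V/def2-TZVP//B3LYP-D3(BJ)/def2-SVP in the gas phase that comes to 13.4 kcal/mol. Beside it stands a barrier in electronic energy above the minimum at the reactant end of the path at B3LYP-D3(BJ)/def2-SVP in the gas phase that comes to 10.6 kcal/mol. The blind forecast of 16.0 kcal/mol for the barrier in electronic energy above the minimum at the reactant end of the path at B3LYP-D3(BJ)/def2-SVP in the gas phase was 5.4 kcal/mol too high.

B: Where do C5-N9 and N1-C2 stand at the close of the stretch?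

A: At these two bonds, at 100% of the stretch of the path in which the bonds change the electronic energy at B3LYP-D3(BJ)/def2-SVP in the gas phase is 18.3 kcal/mol below the minimum at the reactant end of the path, with C5-N9 at 2.47 Å (bond order 0.05), N1-C2 at 2.47 Å (0.05). At 100% of that stretch the path is not yet at its end: the energy there lies 17.8 kcal/mol above the minimum at the product end of the path. The step has a reaction energy in electronic energy between the minima at the two ends of the path at B3LYP-D3(BJ)/def2-SVP in the gas phase that comes to -36.1 kcal/mol.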